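The reactant `C[C@:1](O)([C:6]#N)C[C:9](=[O:2])O` is an open chain. C1 is a saturated carbon that bears a methyl group, a hydroxyl group, the cyano group through its carbon C6, and a methylene group. That methylene group joins C1 to the carboxyl carbon C9, which bears a hydroxyl group and the doubly bonded oxygen O2. The product `C[C@@:1]1(O)C[C@:9]1(O)[O:2][C:6]#N` holds a ring of three carbons made of C1, the methylene carbon and C9. Three bonds differ between the two drawings. C1-C9 forms and closes the small ring. C6-O2 forms and places the cyano group on oxygen. C1-C6 breaks. C9-O2 drops to a single bond, so C9 in the product carries two singly bonded oxygens. The four reacting atoms C1, C9, O2 and C6 make up a ring of four atoms at the transition state.

The forecaster reasoned that nothing in the reactant prepares it for this change. It reasoned that the loss of the cyano group would leave an electron-poor centre at C1, helped only by the lone pair of the neighbouring hydroxyl group. The forecaster pictured C9 accepting that centre while O2 would use a lone pair to capture the cyano carbon in the same motion. The forecaster argued that the small ring of the product would make it no sink able to help the step, so a very high barrier was expected. For the geometry, the forecaster pictured the cyano carbon bridging between C1 and O2. Capture by the oxygen lone pair was thought to be electronically simple, so the bond to oxygen should be fairly developed. Ring closure was expected to demand that the two carbons bend toward each other and that the carbonyl carbon pyramidalise, so that bond should be the less developed of the two.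

How long are the three bonds at the saddle point? The calculation gives C1-C9 at 2.06 Å and C6-O2 at 1.37 Å and C1-C6 at 2.09 Å at the transition state. On the ring-closing bond: the forecast of 2.25 Å for C1-C9 is 0.19 Å longer than the calculated value. On the bond to oxygen: the forecast of 1.95 Å for C6-O2 is 0.58 Å longer than the calculated value. How far has each bond come? For what follows, bond orders are Wiberg bond orders in the IAO basis and charges are IAO charges, at B3LYP-D3(BJ)/def2-SVP on the data set's geometries. The calculation gives C6-O2 with a bond order of 0.93 at the transition state and C1-C9 with a bond order of 0.30. As shares of the change between the two sides: C6-O2 has made 84% of its change in bond order, and C1-C9 has made 32% of its change in bond order. On the two forming bonds: the blind forecast that C6-O2 would be further along than C1-C9 at the transition state holds: at the transition state, C6-O2 is further along than C1-C9. The breaking bond appears as C1-C6 with a bond order of 0.35 at the transition state, and C1-C6 has made 65% of its change in bond order. Set against the bond that takes up the cyano carbon: at the transition state, C1-C6 is less advanced than C6-O2. The former carbonyl bond appears as C9-O2 with a bond order of 1.04 at the transition state. Where does the saddle point stand between the two sides? On the average, the three forming and breaking bonds have made 60% of their change in bond order on average, and this is a late transition state. The calculation also gives a synchronicity of 0.77 at the transition state.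

Only now does the question of height arise. In this text energies are given in electronic energy at B3LYP-D3/TZVP in the gas phase, unless something else is named, and a barrier is counted from the reactant as the data set optimised it on its own. The RGD1 data set gives the energies, at B3LYP-D3/TZVP; ours, on the set's geometries, are the bond orders and charges, at B3LYP-D3(BJ)/def2-SVP; the set assigned the saddle point to this reaction with a trained classifier, and it reports no path followed from it at a DFT level. The calculation gives a barrier in electronic energy at B3LYP-D3/TZVP in the gas phase (above the reactant as the data set optimised it on its own) that comes to 110.2 kcal/mol. On the barrier: the blind forecast of 65.0 kcal/mol for the barrier in electronic energy at B3LYP-D3/TZVP in the gas phase (above the reactant as the data set optimised it on its own) lies 45.2 kcal/mol under the calculated value. How do the two sides compare? The calculation gives a reaction energy of 54.2 kcal/mol in electronic energy at B3LYP-D3/TZVP in the gas phase (between the molecules of the two sides, each as the data set optimised it on its own). For the way back the calculation gives a 56.0 kcal/mol reverse barrier in electronic energy at B3LYP-D3/TZVP in the gas phase (above the product as the data set optimised it on its own).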